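`Fc1ccc([N+:2](=[CH2:3])[CH-:10]/[CH:9]=[CH:5]\[CH3:4])cc1`

Look for two bonds, H4-C3 and H4-C4, in the reaction as drawn: `Fc1ccc([N+:2](=[CH2:3])[CH-:10]/[CH:9]=[CH:5]\[CH3:4])cc1>>Fc1ccc([N:2]([CH3:3])/[CH:10]=[CH:9]\[CH:5]=[CH2:4])cc1`. As drawn, from left to right, this step is a [1,6] shift of hydrogen from a methyl group, cis to the dipole on the far carbon of the vinyl group, to the methylene end of a vinyl azomethine ylide, giving an N-methyl-1-aminodiene.

What is the reactant? It is a neutral molecule with two formal charges, plus on N2 and minus on C10. N2 carries three groups: the fluorophenyl ring, with its fluorine para to nitrogen; C3, a methylene carbon joined to N2 by a double bond; and C10, a carbon bearing one hydrogen. From C10 the chain runs to C9, then across a double bond to C5, and ends in C4, the methyl carbon that holds H4.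

What is new on the product side? H4-C3 forms and H4-C4 is lost: H4 passes from C4 to C3. C3 is now a methyl carbon on N2, and N2-C3 drops to a single bond. C4 is now a methylene carbon at the end of the chain, and C4-C5 rises to a double bond. C5-C9 drops to a single bond, and C9-C10 rises to a double bond. And the formal charges? The product as drawn carries none: N2 has three single bonds, to the ring, to C3 and to C10.

Both levels are run on one set of geometries, from B3LYP-D3(BJ)/def2-SVP; by reaction energy is meant the difference between the reactant and the product, each at its lowest located minimum; the energies are electronic, in the gas phase. This step's reaction energy reads -24.6 kcal/mol at B3LYP-D3(BJ)/def2-SVP and -28.5 kcal/mol at ωB97M-V/def2-TZVP; the shift is -3.9 kcal/mol. Over 127 counted steps of this class, the median shift is -4.5 kcal/mol, with eight of ten between -5.7 kcal/mol and -3.3 kcal/mol; among those counted, this step lies inside that span. With a further step of this class in hand, the estimate of the reaction energy at ωB97M-V/def2-TZVP is the value at B3LYP-D3(BJ)/def2-SVP less 4.5 kcal/mol, give or take 1.2 kcal/mol (how far that span reaches from its median); the margin tells how well the one level can stand in for the other in this class, not how accurate either is. On this step: -24.6 kcal/mol less 4.5 kcal/mol gives -29.1 kcal/mol; the value computed at ωB97M-V/def2-TZVP is -28.5 kcal/mol; the difference, 0.6 kcal/mol, is inside the margin; taken over unchanged, the value at B3LYP-D3(BJ)/def2-SVP would lie 3.9 kcal/mol from the one at ωB97M-V/def2-TZVP.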